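`[CH:2]#[N+:9][O-:3].CO[C:4]1=[CH:6]C(=O)CCC1`

The ring of atoms in which the bonds change is the five-membered one made of C2, N9, O3, C6 and C4, in the reaction `[CH:2]#[N+:9][O-:3].CO[C:4]1=[CH:6]C(=O)CCC1>>CO[C@@:4]12CCCC(=O)[C@@H:6]1[O:3][N:9]=[CH:2]2`. The step drawn here, read from left to right, is a 1,3-dipolar cycloaddition of a nitrile oxide to an alkene. The nitrile oxide `[CH:2]#[N+:9][O-:3]` is the parent member of its family: C2 carries a hydrogen as its only substituent and is joined by a triple bond to N9, which has a formal positive charge, while the terminal O3 has a formal negative charge. The alkene partner `CO[C:4]1=[CH:6]C(=O)CCC1` is a cyclohexenone, with its carbon-carbon double bond C4-C6 inside the six-membered ring. C4 bears the methoxy group, and the ketone carbonyl stands on C6. The product `CO[C@@:4]12CCCC(=O)[C@@H:6]1[O:3][N:9]=[CH:2]2` is one molecule with no formal charges, an isoxazoline ring fused to a cyclohexanone ring along C4-C6. Two bonds form: C2-C4 joins the carbon end of the nitrile oxide to the methoxy-bearing carbon, and O3-C6 joins its oxygen end to the carbon beside the ketone. C4-C6 drops to a single bond. C2-N9, a triple bond on the reactant side, is a double bond in the product. C4 and C6 are drawn as stereocentres in the product, each with a defined configuration. Both reaction energies are differences between the separate, relaxed molecules of the two sides, product side less reactant side; everything here is at B3LYP-D3(BJ)/def2-SVP in the gas phase, the geometries and harmonic frequencies too; the class is one in which two molecules become one; each species counts as an ideal gas at 1 atm, 298.15 K. This step has an electronic reaction energy of -24.5 kcal/mol; in free energy it stands at -9.3 kcal/mol: a correction of +15.2 kcal/mol. Two molecules end as one, so free motion has turned into vibration: the entropy term alone comes to +12.8 kcal/mol; the remaining +2.4 kcal/mol of the correction comes from zero-point energy and thermal enthalpy. Over 22,021 computed steps of every class in which two molecules become one (up to 28 non-hydrogen atoms), the middle one of the corrections is +18.1 kcal/mol; four in five stay between +16.1 kcal/mol and +19.7 kcal/mol; without a class to go by, the estimate is the electronic reaction energy plus 18.1 kcal/mol, give or take 2.0 kcal/mol. That count is mostly of cycloadditions, though, and a whole class of any kind can lie outside its margin, often at about 15 kcal/mol. The 1,539 steps counted for this class have their median correction at +17.3 kcal/mol, and four in five of the corrections lie between +15.4 kcal/mol and +18.5 kcal/mol; the step told here stands under that range. The class's rule gives a further step's reaction energy in free energy as its electronic reaction energy plus 17.3 kcal/mol, give or take 1.9 kcal/mol, that range's farthest reach from its median; what the margin covers is the correction's spread, not the error of a reaction energy. The coarser rule, worked on this step, gives -6.4 kcal/mol where the calculation has -9.3 kcal/mol: 2.9 kcal/mol apart, outside the coarser rule's margin of 2.0 kcal/mol. The class's rule yields -24.5 kcal/mol plus 17.3 kcal/mol, that is -7.2 kcal/mol, and leaves 2.1 kcal/mol to the computed -9.3 kcal/mol: outside the class's margin of 1.9 kcal/mol; here the class's rule comes nearer. This step's electronic reaction energy is better taken from ωB97M-V/def2-TZVP, which on the same geometries gives -32.6 kcal/mol.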